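On and next to the reacting atoms of `CCC(=O)[C:6]1=[CH:4][C:1](=O)[C:9](=[O:2])[O:7]1>>CCC(=O)[C:6]([CH:4]=[C:1]=O)=[O:7].[C-:9]#[O+:2]`, the structures as drawn show a propanoyl group on C6, one hydrogen on C4, a carbonyl oxygen on C1 and the carbonyl oxygen O2 on C9. The step drawn here, read from left to right, is a loss of carbon monoxide from a furan-2,3-dione to an alpha-oxoketene. The reactant `CCC(=O)[C:6]1=[CH:4][C:1](=O)[C:9](=[O:2])[O:7]1` holds a five-membered ring. Its members, in order around the ring, are O7, C6, C4, C1 and C9. A double bond joins C6 and C4, and C4 bears its hydrogen and no other substituent. C6 carries both the ring oxygen O7 and the carbonyl carbon of the propanoyl group, which places a ketone group directly on this alkene carbon. O7 is bonded to C6 and to C9, and C9 with O2 and O7 makes up a cyclic ester group. C1 is a ketone carbon between C4 and C9, which puts two carbonyl carbons side by side in the ring.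

Two bonds break: O7-C9 breaks and C9-C1 breaks. These two cuts remove C9 and O2 from the ring as one unit, and what remains of the ring opens into a chain. The drawn structures show no new bond between atoms that were apart in the reactant; the remaining changes are changes of bond order between neighbours. O7-C6 rises to a double bond, which makes C6 a ketone carbon in `CCC(=O)[C:6](=[O:7])[CH:4]=[C:1]=O`. C4-C6 drops to a single bond, and C1-C4 rises to a double bond. C1 now stands between C4 and its oxygen as the central carbon of the ketene unit, and C4 still bears its hydrogen. C9-O2 rises to the triple bond of `[C-:9]#[O+:2]`, drawn with a formal negative charge on C9 and a formal positive charge on O2. The propanoyl group stands on C6 on both sides of the arrow, now next to the new ketone group. One saddle point connects the ring with these two products, and the path from it has been followed down to both ends.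

At B3LYP-D3(BJ)/def2-SVP in the gas phase: electronic energies, counted from the minimum at the reactant end of the path; a bond's progress is the share made of its change in Wiberg bond order between the path's two ends. 24.4 kcal/mol up to the saddle point, +13.5 kcal/mol from end to end of the path. The saddle point in numbers: O7-C9 2.06 Å (bond order 0.26) and C9-C1 2.00 Å (bond order 0.42). The 158 steps of its class, computed alike, have a median of 69% for how far the two breaking bonds have come at the saddle point, and eight of ten lie between 65% and 74%; here it is 63% on the mean: this step lies under the lower end of that span. Halved at the median of their reaction energies, +18.8 kcal/mol, these steps show a median of 67% at the saddle points of the less uphill half and of 72% in the other half: in this class the bonds have come less far at the saddle points of the less uphill steps; this step is of the less uphill half. Three classes, computed alike and ordered by their median reaction energies, each with that median and, behind it, the median of how far the bonds have come at its saddle points: a 1,3-dipolar cycloaddition of a nitrile oxide to an alkyne, 118 steps: -76.2 kcal/mol, 18%; a propargyl Claisen-type [3,3]-sigmatropic rearrangement to an allene, 120 steps: -24.9 kcal/mol, 38%; this step's class, 158 steps: +18.8 kcal/mol, 69%. Over the steps of this step's class the bond in O7-C9's place is the further along at the saddle point in 78 of every 100, the one in C9-C1's place in 0; in 22 the two are level or no call can be made; in this step O7-C9 is the further along.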